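Notes to self: amine borane plus ketone, one step. The reaction as drawn: `C1CC1[NH2+:6][BH3-:4].FC(F)[C:7](c1ccco1)=[O:8]>>C1CC1[NH:6][BH2:4].FC(F)[C@H:7](c1ccco1)[OH:8]`.

On the left, N6 carries a cyclopropyl group, a three-membered carbon ring attached directly to the nitrogen. N6 also carries two hydrogens, H6 among them, and is bonded to B4. B4 carries three hydrogens, H4 among them. As drawn, N6 has the formal plus charge and B4 the formal minus charge. In the other molecule, C7 is the carbonyl carbon. It is double-bonded to O8, and its other two neighbours are a furan ring, joined through the ring carbon next to the ring oxygen, and a difluoromethyl group.

Reading across the arrow, H4 leaves B4 for C7, and H6 leaves N6 for O8. Four bonds are drawn as changing: H6-O8 and H4-C7 form, H6-N6 and B4-H4 break. C7-O8 drops to a single bond. The drawing keeps B4 bonded to N6 on both sides of the arrow, and the cyclopropyl group stays on N6. On the right, C7 holds the former H4, the furan ring and the difluoromethyl group, and O8 carries the former H6.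

The step drawn here, read from left to right, is a transfer of two hydrogens from an amine borane to a carbonyl group.

Two conventions for these notes. Unless the sentence names something else, read every energy as electronic energy at B3LYP-D3(BJ)/def2-SVP in the gas phase and every barrier as measured from the complex of the two partners. By bond order is meant the Wiberg bond order in the IAO basis, by charge the IAO charge.

Now H6 and H4, each with its old and its new partner: at 26% of the stretch of the path in which the bonds change, the electronic energy at B3LYP-D3(BJ)/def2-SVP in the gas phase is 6.4 kcal/mol above the complex of the two partners, with H6-O8 at 1.63 Å (bond order 0.12), H4-C7 at 1.77 Å (0.15), H6-N6 at 1.05 Å (0.77), B4-H4 at 1.26 Å (0.78).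

Where does the transition state lie? The transition state lies at 44% of the stretch of the path in which the bonds change. And how high is it? The calculation finds an 8.1 kcal/mol barrier in electronic energy above the complex of the two partners at B3LYP-D3(BJ)/def2-SVP in the gas phase. Beside it stands a 10.6 kcal/mol barrier in electronic energy above the complex of the two partners at ωB97M-V/def2-TZVP//B3LYP-D3(BJ)/def2-SVP in the gas phase.

How far have the bond changes come there? Judged by how far the bond changes have come at the transition state, 35% on average (under 40% early, over 60% late), the transition state is early; the per cent of the stretch says where it lies on the way, which is another measure. Of the two new bonds, which is further along at that point? H4-C7 is further along than H6-O8 at the transition state. And of the two bonds that break? At the transition state, B4-H4 is further along than H6-N6.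

Do the two bonds on H6 change together, or one after the other? Along the path H6-O8 and H6-N6 change together. In numbers, H6-O8 reaches half of its change at 52% of the stretch of the path in which the bonds change, and H6-N6 reaches half of its change at 53% of that stretch. And the two bonds on H4, where does each reach the middle of its change? H4-C7 reaches half of its change at 47% of that stretch, and B4-H4 reaches half of its change at 45% of that stretch. The path has a single stage.

Now the same four bonds, H6-O8, H4-C7, H6-N6 and B4-H4: at 50% of the stretch of the path in which the bonds change, the electronic energy at B3LYP-D3(BJ)/def2-SVP in the gas phase is 7.6 kcal/mol above the complex of the two partners, with H6-O8 at 1.33 Å (bond order 0.34), H4-C7 at 1.29 Å (0.53), H6-N6 at 1.19 Å (0.54), B4-H4 at 1.45 Å (0.38).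

From the point at 50% of that stretch the energy has 25.9 kcal/mol yet to fall to the minimum at the product end of the path. The computed step has a reaction energy that comes to -18.3 kcal/mol in electronic energy between the minima at the two ends of the path at B3LYP-D3(BJ)/def2-SVP in the gas phase.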